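Bonds to make and break in `CCC[C@@H:6](C)[C:2]#[N:1]>>CCC[C@@H:6](C)[N+:1]#[C-:2]`: C6-N1 forms, C6-C2 breaks. In this step, as in every member of its class, a carbon-nitrogen bond forms and a carbon-carbon bond breaks; the members are steps that start from one molecule, all from two public data sets and recomputed here. The sorting looks at the changing bonds and at which of them share an atom, at nothing beyond in the molecule; the members hold up to 10 non-hydrogen atoms.

Reactant first, for my own reference: an open-chain nitrile with no ring anywhere in the drawing, six carbons and one nitrogen. C6 is a stereocentre, a carbon carrying one hydrogen, a methyl group, a propyl group and the cyano group. That cyano group is C2 triple-bonded to N1, with C2 attached to C6 and N1 standing at the end of the molecule. Neither atom carries a formal charge here, and N1 has no bond to anything apart from C2. Three atoms react: C6, C2 and N1. The product is an isonitrile, an isomer of the nitrile. What is new in it is the attachment at C6: N1 now bears C6 and a formal plus charge, while C2 is the terminal atom, bonded to N1 alone and bearing a formal minus charge. The labelled drawing puts N1 at the position on C6 that C2 held, in the same stereochemical sense.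

Measured from the minimum at the reactant end of the path, the two barriers share one level, B3LYP-D3(BJ)/def2-SVP, which also gave geometries and harmonic frequencies; the gas counts as ideal, 1 atm, 298.15 K; in this class one molecule passes through the saddle point. A Gibbs free energy of activation adds to the electronic barrier the changes in zero-point energy, thermal enthalpy and, times minus the temperature, entropy. The electronic barrier of this step, 62.0 kcal/mol, becomes 59.9 kcal/mol in free energy: the correction amounts to -2.1 kcal/mol. A lone molecule gives up neither its translation nor much of its rotation on the way up, so the entropy term stays small: -0.2 kcal/mol. Among 250 steps of this class the correction runs from -3.3 kcal/mol to -1.3 kcal/mol in four cases of five, with -2.0 kcal/mol as its median; the step told here lies inside that range. On a further step of the class take 2.0 kcal/mol off the electronic barrier and keep a margin of 1.3 kcal/mol: that held in at least four of five counted steps. The rule's answer for this step is 60.0 kcal/mol, the calculated barrier 59.9 kcal/mol; they part by 0.1 kcal/mol: inside the margin.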